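The methoxymethyl member: `COC/[CH:9]=[S+:5]/[O-:8].C[C:4]#[C:1]c1ccoc1>>COC[C@H:9]1[S:5][O:8][C:4](C)=[C:1]1c1ccoc1`. The methyl member: `C/[CH:9]=[S+:5]/[O-:8].C[C:4]#[C:1]c1ccoc1>>C[C@@H:9]1[S:5][O:8][C:4](C)=[C:1]1c1ccoc1`.

One class holds both reactions shown: taken from left to right as drawn, either one is a 1,3-dipolar cycloaddition of a sulfine (a thiocarbonyl oxide) to an alkyne.

Same in both reactions: the alkyne partner, with its triple bond C1-C4, a methyl group on C4 and a furan ring on C1. Same too is the sulfine core on the left-hand side: C9 doubly bonded to S5, S5 singly bonded to O8, with a formal plus charge on S5 and a formal minus charge on O8. The right-hand side of each reaction is one molecule with a five-membered ring, running C9, S5, O8, C4, C1 and back to C9. Two bonds are new there: C9-C1 and O8-C4. C9-S5 drops to a single bond. C1-C4 is a triple bond on the left-hand side and a double bond on the right-hand side. The formal charges on S5 and O8 are gone. The one changed group sits on C9, an atom whose bonds change, and it stands there on both sides. In the methoxymethyl member, the group's methylene carbon is bonded to C9, and its oxygen stands one atom further off. In the methyl member, the methyl carbon is bonded to C9.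

Only the level changes; the reaction energies stay electronic and in the gas phase; at neither level is a structure relaxed again: reactants and products stand as optimised at B3LYP-D3(BJ)/def2-SVP; a difference of 1.0 kcal/mol or less is too close to call; above that, the lower reaction energy is the more negative or less positive one; both reaction energies are defined alike: the difference between the separate, relaxed molecules of the two sides, with the left-hand side subtracted.

Taken at B3LYP/def2-SVP, the reaction energy is -55.9 kcal/mol in the methoxymethyl member's case and -53.5 kcal/mol in the methyl member's, so that the methoxymethyl member lies 2.4 kcal/mol lower.

The reaction energies at B3LYP-D3(BJ)/def2-SVP are -65.1 kcal/mol (the methoxymethyl member) and -62.6 kcal/mol (the methyl member); the methoxymethyl member's reaction energy is the lower of the two, by 2.5 kcal/mol.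

Subtracting the methoxymethyl member's reaction energy from the methyl member's gives the energy of a formal exchange: the methyl member's reaction forwards, the methoxymethyl member's backwards.

Between B3LYP/def2-SVP and B3LYP-D3(BJ)/def2-SVP the shifts in reaction energy are -9.2 kcal/mol for the methoxymethyl member, -9.1 kcal/mol for the methyl member; the difference between the two changes by 0.1 kcal/mol, from +2.4 kcal/mol to +2.5 kcal/mol.

From 461 reactions of this class 566 pairs were formed and counted: the median shift of a reaction energy is 8.4 kcal/mol in size, the median change of a difference 0.7 kcal/mol; eight in ten differences change by 1.3 kcal/mol or less; a lower member is named at B3LYP/def2-SVP in 429 pairs; at B3LYP-D3(BJ)/def2-SVP that member stays lower in 390, gives way in 1, and the call is too close in 38; this pair was itself counted.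

For one more pair from the class, take the difference at B3LYP-D3(BJ)/def2-SVP to be its value at B3LYP/def2-SVP: within 1.3 kcal/mol of that value eight times out of ten; of the 429 ranked pairs the ranking survives in 390; single reaction energies are shifted at least twice as much, 8.4 kcal/mol against 0.7 kcal/mol in the median; the 1.3 kcal/mol reflects how the differences scatter, not how accurate either level is.

This pair's own difference changes by 0.1 kcal/mol between the two settings, within the rule's 1.3 kcal/mol; the ranking is the same both times: the methoxymethyl member lies lower at B3LYP/def2-SVP and at B3LYP-D3(BJ)/def2-SVP.

How often such an estimate holds was counted on some computed cases of the class; for further cases it may hold less often.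

A basis as small as def2-SVP describes oxidised sulfur poorly. B3LYP-D3(BJ)/def2-SVP puts the reaction energies too low: on the same geometries ωB97M-V/def2-TZVP gives -52.8 kcal/mol for the methoxymethyl member and -51.4 kcal/mol for the methyl member.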